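Note to self, `C=CC[N+:7](=[CH2:1])[O-:9].Br[C:5]#[CH:6]>>C=CC[N:7]1[CH2:1][C:5](Br)=[CH:6][O:9]1`: the bonds to make are C1-C5 and O9-C6, and no bond breaks outright.

The step drawn here, read from left to right, is a 1,3-dipolar cycloaddition of a nitrone to an alkyne.

The nitrone is `C=CC[N+:7](=[CH2:1])[O-:9]`. N7 carries the formal positive charge and has three neighbours: the methylene carbon C1, joined by a double bond; O9, joined by a single bond and carrying the formal negative charge; and an allyl group on a single bond. The allyl group holds no labelled atom, and its carbon-carbon double bond stands unchanged in the product. C1 bears two hydrogens and nothing else beyond N7.

The alkyne is `Br[C:5]#[CH:6]`, with a triple bond between C5 and C6. C5 bears the bromine and C6 bears the one hydrogen, so this is a terminal alkyne with a halogen on its inner partner of the new ring, as the labels have it.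

Now the pairing, as drawn. The carbon end of the nitrone, C1, meets the bromine-bearing carbon C5, and the new bond is C1-C5. The oxygen end, O9, meets the hydrogen-bearing carbon C6, and the new bond is O9-C6. C1-N7 drops to a single bond. C5-C6 drops to a double bond. N7-O9 is drawn as a single bond on both sides of the arrow. At the saddle point the reacting atoms C1, C5, C6, O9 and N7 form a ring of five atoms.

The product is `C=CC[N:7]1[CH2:1][C:5](Br)=[CH:6][O:9]1`. What is new in it is a five-membered ring, closed by the two new bonds, and the loss of both formal charges. N7 now bears the allyl group as a neutral ring nitrogen, C1 is a ring methylene, and C5 keeps its bromine on the ring double bond.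

Counted from the separated molecules; in this class two molecules meet at the saddle point; all at B3LYP-D3(BJ)/def2-SVP, geometries and harmonic frequencies too, as ideal gases at 298.15 K and 1 atm each.

The Gibbs free energy of activation is the electronic barrier plus the changes in zero-point energy and thermal enthalpy, plus the entropy term, which is minus the temperature times the change in entropy.

In electronic energy 7.2 kcal/mol, in free energy 18.9 kcal/mol: this reaction's correction comes to +11.7 kcal/mol.

Two molecules become one unit at the saddle point, so free motion turns into vibration: the entropy term alone comes to +11.2 kcal/mol.

Four in five of 201 counted reactions of the class show a correction from +12.0 kcal/mol to +14.2 kcal/mol, median +13.1 kcal/mol; here it lies under that range.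

Adding 13.1 kcal/mol to the electronic barrier of each of these reactions gave the one in free energy to within 1.1 kcal/mol in at least four cases in five: the margin to keep.

This reaction's own sum, 20.3 kcal/mol, misses the computed 18.9 kcal/mol by 1.4 kcal/mol: outside the margin.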